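What does it cost the aryl radical in `c1(C(NNC(c2ncc[c:6]c2OC[CH:7]=[CH2:4])=O)=O)cccc(c1)C(F)(F)F>>c1ccc(cc1C(F)(F)F)C(NNC(c1ncc[c:6]2c1OC[C@@H:7]2[CH2:4])=O)=O` to close its ring, and where does the step end?

The reaction is a five-membered ring closure by an aryl radical on an allyl group.

Start with the drawn reactant. C6 is the radical carbon of the pyridine ring. The ring carbon next to C6 bears the ether oxygen, and a methylene group joins that oxygen to C7. C7 is doubly bonded to the terminal carbon C4. The ring carbon on the other side of the oxygen-bearing carbon carries a carbonyl group, part of a chain of two amide units joined nitrogen to nitrogen, and this chain terminates in a phenyl ring with a trifluoromethyl group.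

One bond forms, C7-C6, and none breaks as drawn. C4-C7 turns into a single bond, and the product carries its radical centre on C4.

How far apart are C7 and C6 in the transition structure, and what length does C4-C7 have there? The optimised saddle point has C7-C6 of length 2.30 Å at the saddle, and the product has C7-C6 measuring 1.52 Å in the path's last minimum. For the other bond, the structures show C4-C7 measuring 1.32 Å at the reactant end of the path, a C4-C7 distance of 1.35 Å at the transition state and a C4-C7 distance of 1.49 Å at the product end.

How high is the climb to that saddle point? For the energies, the zero is the minimum on the reactant side, with gas-phase free energy (298 K, 1 atm, Grimme's treatment of low modes). A neural network potential named OrbMol v2 provided energies and geometries. The ring closure faces a barrier that comes to 3.9 kcal/mol. One starting conformer lies behind the barrier.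

And the balance of the whole step? The calculation assigns it a -33.0 kcal/mol reaction energy between the path's two minima. The potential approximates ωB97M-V in def2-TZVPD.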